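`N#CC/[CH:1]=[CH:4]/[CH2:8][O:6][CH:2]=[CH2:7]`

How does the group on C1 alter the rearrangement in which `[CH2:7]=[CH:2][O:6][CH2:8]/[CH:4]=[CH:1]/CC#N` gives `[CH2:8]=[CH:4][C@H:1](CC#N)[CH2:7][CH:2]=[O:6]` and `[CH2:7]=[CH:2][O:6][CH2:8]/[CH:4]=[CH:1]/C(=O)CC` gives `[CH2:8]=[CH:4][C@H:1]([CH2:7][CH:2]=[O:6])C(=O)CC`? The two structures differ in one group only: C1 carries a cyanomethyl group in `[CH2:7]=[CH:2][O:6][CH2:8]/[CH:4]=[CH:1]/CC#N` and a propanoyl group in `[CH2:7]=[CH:2][O:6][CH2:8]/[CH:4]=[CH:1]/C(=O)CC`. In the cyanomethyl group a methylene stands between C1 and the cyano group; in the propanoyl group the carbonyl carbon is bonded to C1 directly. The six atoms C1, C4, C8, O6, C2 and C7 are the reacting ones. C1 is one of them: the group sits on an atom that gains a bond. C7-C1 forms and O6-C8 breaks in the same step; C2-O6 and C8-C4 rise to double bonds, and C7-C2 and C4-C1 drop to single bonds.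

What does the change do to the barrier, and what does it do at the transition state, above all around C1? Unless something else is named, an energy here is an electronic energy at ωB97M-V/def2-TZVP on geometries from B3LYP-D3(BJ)/def2-SVP in the gas phase, and a barrier is counted from the reactant at its lowest located minimum. In the calculation, going from the cyanomethyl member to the propanoyl member raises the barrier in electronic energy above the reactant at its lowest located minimum at ωB97M-V/def2-TZVP//B3LYP-D3(BJ)/def2-SVP in the gas phase by 1.4 kcal/mol, from 38.0 kcal/mol to 39.4 kcal/mol.

Now the two transition states. The six reacting atoms form a boat in that of the cyanomethyl member, and a boat in that of the propanoyl member, where the propanoyl carbonyl group is s-cis to the reacting C4-C1 double bond. The bond orders are of Wiberg's kind, in the IAO basis and the charges are IAO charges, at B3LYP-D3(BJ)/def2-SVP. The group stands on C1, and the new bond at that atom is C7-C1. How does C7-C1 stand against O6-C8 in each member? At the transition state of the cyanomethyl member, C7-C1 is less advanced than O6-C8, and at the transition state of the propanoyl member, O6-C8 is further along than C7-C1. The two members are about the same in the mean share of their change in bond order that the two forming and breaking bonds have made, the charge on O6 and the charge on C8, all at the transition state. As for the position along the path, the transition state is central in both members.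

What charge sits on C1, the atom that carries the group? The charge on C1 at the transition state of the cyanomethyl member, -0.06 e, is more positive than that at the transition state of the propanoyl member, -0.13 e. The other end of the new bond shows C7 with a charge of -0.35 e at the transition state of the cyanomethyl member, beside C7 with a charge of -0.33 e at the transition state of the propanoyl member.

How evenly do the bonds change in the two members? The synchronicity at the transition state of the propanoyl member, 0.60, is smaller than that at the transition state of the cyanomethyl member, 0.68.

And where does the step end? Computed for both members, the reaction energy in electronic energy between the separate, relaxed molecules of the two sides at ωB97M-V/def2-TZVP//B3LYP-D3(BJ)/def2-SVP in the gas phase for the cyanomethyl member, -18.1 kcal/mol, is lower than that for the propanoyl member, -16.9 kcal/mol.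

What of the barriers with the energies taken on the footing of the geometries themselves? Computed that way, the barrier in electronic energy above the reactant at its lowest located minimum at B3LYP-D3(BJ)/def2-SVP in the gas phase for the cyanomethyl member, 32.0 kcal/mol, and that for the propanoyl member, 32.7 kcal/mol, are about the same.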